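Let us start with what is drawn. The first molecule, `[CH2:7]=[CH:1][CH:6]=[O:3]`, is a chain of four atoms: a methylene end C7, then C1, then C6, then the oxygen O3, with double bonds drawn at C7-C1 and at C6-O3. The second, `C1CO[CH:8]=[CH:5]C1`, is a ring of six atoms that holds one oxygen and one double bond, C5-C8. The ring oxygen sits directly on C8, while C5 carries a ring methylene group. In the product `C1CO[C@H:8]2[O:3][CH:6]=[CH:1][CH2:7][C@H:5]2C1`, C8 bears two oxygens, its old neighbour in the ring and O3.

Now we follow the bonds. C7-C5 forms and O3-C8 forms, so a second ring closes onto the old one. C7-C1 drops to a single bond, C6-O3 drops to a single bond, and C5-C8 drops to a single bond, while C1-C6 rises to a double bond. At the saddle point the reacting atoms form a ring of six atoms, and the arrangement there is endo.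

How high is the climb to that saddle point, and how does the number depend on the level that is asked? Before any energy goes on the board we fix the convention: energies are given in electronic energy at B3LYP-D3(BJ)/def2-SVP in the gas phase, unless something else is named, and a barrier is counted from the separated molecules. With the geometry's own level the calculation finds a barrier of 17.0 kcal/mol in electronic energy above the separated molecules at B3LYP-D3(BJ)/def2-SVP in the gas phase. For the product side we have a reaction energy of -33.6 kcal/mol in electronic energy between the separate, relaxed molecules of the two sides at B3LYP-D3(BJ)/def2-SVP in the gas phase.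

What do the other levels say, as single points on these same optimised structures? We take them one by one. Next on the board comes a barrier of 20.5 kcal/mol in electronic energy above the separated molecules at M06-2X/6-31G(d)//B3LYP-D3(BJ)/def2-SVP in the gas phase. Against the starting level, going from B3LYP-D3(BJ)/def2-SVP to M06-2X/6-31G(d)//B3LYP-D3(BJ)/def2-SVP, in electronic energy in the gas phase, raises the barrier, counted from the separated molecules, by 3.5 kcal/mol. The product side at this level shows a reaction energy of -40.0 kcal/mol in electronic energy between the separate, relaxed molecules of the two sides at M06-2X/6-31G(d)//B3LYP-D3(BJ)/def2-SVP in the gas phase.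

The third level has a barrier of 22.6 kcal/mol in electronic energy above the separated molecules at ωB97X-D/6-311+G(d,p)//B3LYP-D3(BJ)/def2-SVP in the gas phase. Its product side comes out as a reaction energy of -32.6 kcal/mol in electronic energy between the separate, relaxed molecules of the two sides at ωB97X-D/6-311+G(d,p)//B3LYP-D3(BJ)/def2-SVP in the gas phase. As for the shift, going from B3LYP-D3(BJ)/def2-SVP to ωB97X-D/6-311+G(d,p)//B3LYP-D3(BJ)/def2-SVP, in electronic energy in the gas phase, raises the barrier, counted from the separated molecules, by 5.6 kcal/mol.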